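`[Pd+:1](<-[OH:4][B-:2]1([c:6]2ccc(F)cc2)OCCO1)([c:5]1c2c(n(cn2)C[C@@H](C)OC(C)=O)nc(N)n1)<-[P:3](C1CCCCC1)(C1CCCCC1)C1CCCCC1>>[Pd:1](<-[P:3](C1CCCCC1)(C1CCCCC1)C1CCCCC1)(<-[OH:4][B:2]1OCCO1)([c:5]1c2c(n(C[C@H](OC(C)=O)C)cn2)nc(N)n1)[c:6]1ccc(cc1)F` The walk begins at the fluorine of the aryl group and runs around the benzene ring to C6, the ring carbon opposite the fluorine. C6 is attached to B2, which also holds both oxygens of an ethylene glycol ring and the hydroxyl oxygen O4, and B2 carries a formal negative charge. From B2 the path continues through O4, whose arrow points at Pd1, the cationic metal centre. The other side of the metal is reached from the far end of the purine: an acetate ester on a chiral propyl chain leads to a nitrogen of the imidazole ring, and the fused pyrimidine ring, which bears an amino group, ends at C5, the carbon attached to Pd1. Pd1 carries tricyclohexylphosphine through P3.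

In kind, the step is a transmetalation from boron to palladium. The fluorophenyl group is the travelling group. Which bonds change in the step? Pd1-C6 forms and C6-B2 breaks. The end of the drawing shows neutral B2 holding O4 and the glycol ring, O4 attached by its arrow to Pd1, and the fluorophenyl group on the metal beside the purine. The neural network potential OrbMol v2 yielded energies and geometries.

Where does C6 sit before the transfer? The drawing leaves it out, but C6 bridges B2 and Pd1 from the start. How far does the aryl carbon travel between the atoms it links? At the saddle point Pd1-C6 stands at 2.15 Å; it is 2.37 Å at the start and 2.05 Å at the end. C6-B2 passes from 1.64 Å at the start to 2.03 Å in the transition structure. How are the groups arranged around the metal during the transfer? At the transition state C6 stands opposite P3, and O4 opposite C5. The angle C5-Pd1-O4 goes from 172° at the start to 168° in the transition structure and to 171° at the end. What happens to the other bonds to Pd1? At the transition state Pd1-C5 reads 1.96 Å; it is 1.96 Å at the start and 1.95 Å at the end. At the saddle point Pd1-P3 reads 2.31 Å; it is 2.26 Å at the start and 2.37 Å at the end. Pd1-O4 moves from 2.13 Å at the start to 2.17 Å at the transition state. The potential imitates ωB97M-V/def2-TZVPD. At the start the angle Pd1-C6-B2 is 86°, at the saddle point 76°.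

What does the step cost? Gas-phase electronic energy is meant, counted from the starting minimum, except where stated. The path involves a climb of 13.4 kcal/mol in electronic energy to the saddle point and a free energy barrier of 12.7 kcal/mol at 298 K (low modes after Grimme). The path started from a single initial conformer. The end lies 1.3 kcal/mol above the start in electronic energy. The free energy of the step at 298 K comes to 0.4 kcal/mol. The profile also contains 12.1 kcal/mol in electronic energy for the reverse step. Only this step of the coupling was computed, starting from the bound boronate.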